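Which groups sit on or next to the reacting atoms of `Cl[c:3]1o[cH:5][cH:1][cH:4]1.CO/[CH:7]=[CH:6]/C#N>>CO[C@H:7]1[C@@:3]2(Cl)O[C@H:5]([CH:1]=[CH:4]2)[C@@H:6]1C#N`? Chlorine sits on C3, and the ring oxygen links C3 to C5, which carries hydrogen. In the partner, a methoxy group sits on C7 and a cyano group on C6, and each of these two carbons carries one hydrogen.

As drawn, from left to right, this step is a Diels-Alder reaction.

What are the two molecules on the left? One is a chlorofuran, a five-membered ring of the oxygen and C3, C4, C1 and C5, with double bonds C3-C4 and C1-C5 in its alternating drawing. The other is an open chain built on the double bond C7-C6, with the methoxy group at C7 and the cyano group at C6.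

What stands on the right? One bicyclic molecule: a six-membered carbon ring of C3, C7, C6, C5, C1 and C4, bridged across C3 and C5 by the oxygen.

Which bonds change? Two bonds form, C3-C7 and C5-C6. C7-C6, C3-C4 and C1-C5 each drop to a single bond, and C4-C1 rises to a double bond.

What does each new bond join? C3-C7 links the chlorine-bearing bridgehead to the methoxy-bearing carbon. C5-C6 links the hydrogen-bearing bridgehead to the cyano-bearing carbon.

A reaction energy is the difference between the separate, relaxed molecules of the two sides; both levels are run on one set of geometries, from B3LYP-D3(BJ)/def2-SVP; all energies are electronic energies in the gas phase.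

For this step the calculation gives a reaction energy of -4.5 kcal/mol at M06-2X/def2-TZVP and of -9.2 kcal/mol at ωB97M-V/def2-TZVP: the reaction energy shifts by -4.7 kcal/mol.

In this class, with 4,069 steps counted, shifts run from -4.1 kcal/mol to -1.8 kcal/mol in eight cases of ten, with a median of -2.7 kcal/mol; this step, one of those counted, lies under that span.

For a further step in this class, take 2.7 kcal/mol off the value at M06-2X/def2-TZVP, and the result estimates that step's reaction energy at ωB97M-V/def2-TZVP, allowing 1.4 kcal/mol, that span's farthest reach from its median; it is the shift's spread that the margin measures: how near either level comes to the true value is another matter.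

For this step the rule yields -4.5 kcal/mol less 2.7 kcal/mol, that is -7.2 kcal/mol, where ωB97M-V/def2-TZVP gives -9.2 kcal/mol, a gap of 2.0 kcal/mol, outside the margin.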